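`C[C:4](=O)[O:6]/[CH:5]=[CH:3]\[C:9](c1ccncc1)=[O:1]>>C[C:4](=O)[O:1]/[C:9](c1ccncc1)=[CH:3]\[CH:5]=[O:6]`

`C[C:4](=O)[O:6]/[CH:5]=[CH:3]\[C:9](c1ccccc1F)=[O:1]>>C[C:4](=O)[O:1]/[C:9](c1ccccc1F)=[CH:3]\[CH:5]=[O:6]`

Each of the two reactions drawn here, read from left to right, is a 1,5-shift of an acyl group between the two oxygens of an enol ester of a 1,3-dicarbonyl compound.

The 4-pyridyl member and the 2-fluorophenyl member share one reacting skeleton: an acetyl group, whose carbonyl carbon is C4, and a chain of three carbons, C5, C3 and C9, with an oxygen at either end, O6 on C5 and O1 on C9. In each reactant C4 is bonded to O6, and O6 is the ester oxygen of an enol acetate. C5 and C3 each carry a hydrogen and are joined by a double bond, and C9 is a ketone carbon, doubly bonded to O1. The bond changes are the same in the two members. O1-C4 forms and O6-C4 breaks, and the acetyl group passes from O6 to O1. In the same step, O1-C9 drops to a single bond, C9-C3 rises to a double bond, C3-C5 drops to a single bond and C5-O6 rises to a double bond. The one group that is changed is the ring on C9: a pyridine ring attached through the carbon opposite its nitrogen in the 4-pyridyl member, a benzene ring with fluorine on a carbon next to the point of attachment in the 2-fluorophenyl member. C9 has no bond that forms or breaks, and it is bonded directly to O1, the atom that gains the new bond to C4. Each product is again an enol acetate, now with O1 as the ester oxygen on C9, which keeps its ring, and with C5 as an aldehyde carbon.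

Gaps of 1.0 kcal/mol or less are left uncalled; the zero of both barriers is the reactant at its lowest located minimum; the energies at both levels rest on the geometries optimised at B3LYP-D3(BJ)/def2-SVP; every barrier below is an electronic energy in the gas phase.

The barriers at B3LYP/def2-SVP are 15.5 kcal/mol for the 4-pyridyl member and 13.3 kcal/mol for the 2-fluorophenyl member; the 2-fluorophenyl member's is the lower by 2.2 kcal/mol.

The 4-pyridyl member's barrier stands at 13.5 kcal/mol and the 2-fluorophenyl member's at 13.6 kcal/mol at B3LYP-D3(BJ)/def2-SVP; the gap, 0.1 kcal/mol, is too close to call.

Going from B3LYP/def2-SVP to B3LYP-D3(BJ)/def2-SVP, the barrier of the 4-pyridyl member moves by -2.0 kcal/mol, that of the 2-fluorophenyl member by +0.3 kcal/mol; the gap between the two, counted as the 2-fluorophenyl member's barrier less the 4-pyridyl member's, changes from -2.2 kcal/mol to +0.1 kcal/mol, by 2.3 kcal/mol.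

Over 311 counted pairs, made of 235 reactions of this class, a gap moves by 0.2 kcal/mol in the median where a barrier moves by 0.6 kcal/mol (sizes alone), and by 1.0 kcal/mol or less in eight pairs of ten; the order that is called at B3LYP/def2-SVP, in 179 pairs, stands at B3LYP-D3(BJ)/def2-SVP in 159, is turned round in none and is too close to call in 20; this pair is among those counted.

For a further pair of this class, the gap at B3LYP/def2-SVP carries over to B3LYP-D3(BJ)/def2-SVP as it is, within 1.0 kcal/mol in eight cases of ten; a barrier by itself moves by 0.6 kcal/mol in the median, at least twice as far as a gap (0.2 kcal/mol); how true either level is lies outside these numbers.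

Here the gap moves by 2.3 kcal/mol, which is beyond the allowance of 1.0 kcal/mol; the pair's order, called at B3LYP/def2-SVP, comes too close to call at B3LYP-D3(BJ)/def2-SVP.

How often such an estimate holds was counted on some computed cases of the class; for further cases it may hold less often.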